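The question: in the step `CC[C:4]#[N+:9][CH2-:6].Fc1cc(F)cc([C:8]#[N:2])c1>>CC[C:4]1=[N:9][CH2:6][N:2]=[C:8]1c1cc(F)cc(F)c1`, which bonds are new, which are gone, and what margin belongs on the computed outcome of a further step of its class?

In `[CH2-:6][N+:9]#[C:4]CC`, C4 carries an ethyl group and stands in a triple bond to N9. N9 carries a formal positive charge and is bonded on its other side to C6, a methylene end with a formal negative charge. In `[N:2]#[C:8]c1cc(F)cc(F)c1`, a benzene ring bears two fluorine atoms, both meta to the ring carbon attached to C8, and C8 is the carbon of a cyano group whose nitrogen is N2.

The step drawn here, read from left to right, is a 1,3-dipolar cycloaddition of a nitrile ylide to a nitrile.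

The product `CC[C:4]1=[N:9][CH2:6][N:2]=[C:8]1c1cc(F)cc(F)c1` is a neutral molecule built around a five-membered ring of three carbon atoms and two nitrogen atoms. Two bonds are new on this side: C4-C8 forms and C6-N2 forms. No pair of atoms bonded on the left is parted on the right. C8-N2, a triple bond on the left, is a double bond on the right, and C4 and N9 are likewise joined by a double bond in the ring. Neither formal charge of the left side appears on the right. In the ring, C4 carries the ethyl group, C8 carries the difluorophenyl group and C6 carries two hydrogen atoms.

Electronic energies in the gas phase are used throughout; the geometries come from B3LYP-D3(BJ)/def2-SVP and stay the same at both levels; a reaction energy is the difference between the separate, relaxed molecules of the two sides.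

This step's reaction energy is -64.1 kcal/mol at B3LYP-D3(BJ)/def2-SVP and -57.9 kcal/mol at B3LYP-D3(BJ)/def2-TZVP: the reaction energy shifts by +6.2 kcal/mol.

Within the class, over 39 counted steps, the median shift is +6.0 kcal/mol, with eight of ten between +5.2 kcal/mol and +6.6 kcal/mol; among those counted, this step lies inside that span.

As to a further step of the class, the class's rule gives its reaction energy at B3LYP-D3(BJ)/def2-TZVP as the one at B3LYP-D3(BJ)/def2-SVP plus 6.0 kcal/mol; the margin is 0.8 kcal/mol, that span's farthest reach from its median; that margin is on the change of level alone.

Worked on this step, -64.1 kcal/mol plus 6.0 kcal/mol makes -58.1 kcal/mol; at B3LYP-D3(BJ)/def2-TZVP the calculation gives -57.9 kcal/mol, 0.2 kcal/mol away, inside the margin. This step's reaction energy is better taken from ωB97M-V/def2-TZVP, which on the same geometries gives -67.2 kcal/mol.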